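Let us start with what we can read off the board. On the left we draw `CC[N+:1](=[CH2:9])[O-:2]`, a nitrone. N1 carries an ethyl group and a formal positive charge, and it stands between two reacting ends: C9, a methylene end with two hydrogens and nothing else, and O2, which has the formal negative charge. On the right we draw `FC(F)[C:3]#[CH:5]`, a terminal alkyne. Its carbon C3 carries the difluoromethyl group and its carbon C5 carries a single hydrogen. The nitrone brings two reacting ends and the alkyne brings two, and that gives us two ways to pair them.

One pairing we write as `CC[N+:1](=[CH2:9])[O-:2].FC(F)[C:3]#[CH:5]>>CC[N:1]1[CH2:9][CH:5]=[C:3](C(F)F)[O:2]1`. The new bonds here are C9-C5 and O2-C3, and the carbon with the difluoromethyl group ends up bonded to oxygen. We call this the substituted carbon at oxygen path. The other pairing is `CC[N+:1](=[CH2:9])[O-:2].FC(F)[C:3]#[CH:5]>>CC[N:1]1[CH2:9][C:3](C(F)F)=[CH:5][O:2]1`. Its new bonds are C9-C3 and O2-C5, and the carbon with the group ends up bonded to C9. This one we call the substituted carbon at carbon path. On each path two bonds form, a ring of five atoms closes, C3-C5 drops to a double bond, and C9-N1 drops to a single bond. The two rings differ in one thing: the difluoromethyl group stands on the ring carbon next to O2 in one, and on the ring carbon next to C9 in the other.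

The forecaster reasoned that two effects would compete here. The forecaster thought that the difluoromethyl group would polarize the alkyne only weakly. The forecaster reasoned that the nitrone oxygen would seek the terminal carbon C5, and that this bias would pull toward the substituted carbon at carbon path. The forecaster argued that bonding C9 to C5 would keep the difluoromethyl group away from the forming carbon-carbon bond. The forecaster expected that this advantage would outweigh the electronic bias, and that the substituted carbon at oxygen path would have the lower barrier.

Now the energies. The level is ωB97M-V/def2-TZVP//B3LYP-D3(BJ)/def2-SVP in the gas phase and the energies are given in electronic energy, unless something else is named; a barrier is counted from the separated molecules. The blind forecast that the substituted carbon at oxygen path would have the lower barrier does not hold: the barrier in electronic energy above the separated molecules at ωB97M-V/def2-TZVP//B3LYP-D3(BJ)/def2-SVP in the gas phase on the substituted carbon at carbon path, 9.1 kcal/mol, and that on the substituted carbon at oxygen path, 8.7 kcal/mol, are about the same.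

Next we look inside the two transition states, where the reacting atoms form a ring of five. The bond orders are of Wiberg's kind, in the IAO basis and the charges are IAO charges, at B3LYP-D3(BJ)/def2-SVP. The transition state is early in both paths. We take the new bonds one path at a time. C9-C5 stands at 35% of its change in bond order at the transition state of the substituted carbon at oxygen path, and O2-C3 stands at 27% of its change in bond order. C9-C3 stands at 31% of its change in bond order at the transition state of the substituted carbon at carbon path, and O2-C5 stands at 30% of its change in bond order. At the transition state of the substituted carbon at carbon path, C9-C3 and O2-C5 are about equally far along.

Back to the two barriers on the board. In the calculation, the barrier in electronic energy above the separated molecules at ωB97M-V/def2-TZVP//B3LYP-D3(BJ)/def2-SVP in the gas phase of the substituted carbon at oxygen path and that of the substituted carbon at carbon path lie 0.4 kcal/mol apart, which counts as about the same. The substituted carbon at oxygen path and the substituted carbon at carbon path lie too close to name a winner.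

What do the charges look like at these two saddle points? At the nitrone ends, the two paths are about the same in the charge on C9 and the charge on O2, all at the transition state. The alkyne carbons are where we look next. For these two atoms the calculation has C5 with a charge of -0.23 e at the transition state of the substituted carbon at oxygen path and C3 with a charge of -0.02 e. Across the fork we find C3 with a charge of -0.15 e at the transition state of the substituted carbon at carbon path and C5 with a charge of -0.11 e.

Now we go to the far end of each path, the two ring products `CCN1CC=C(C(F)F)O1` and `CCN1CC(C(F)F)=CO1`. Setting them side by side, the reaction energy in electronic energy between the separate, relaxed molecules of the two sides at ωB97M-V/def2-TZVP//B3LYP-D3(BJ)/def2-SVP in the gas phase on the substituted carbon at oxygen path, -53.5 kcal/mol, is higher than that on the substituted carbon at carbon path, -55.8 kcal/mol.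

One more pair of barrier numbers goes on the board. In the calculation, the barrier in electronic energy above the separated molecules at B3LYP-D3(BJ)/def2-SVP in the gas phase on the substituted carbon at carbon path, 3.5 kcal/mol, and that on the substituted carbon at oxygen path, 3.1 kcal/mol, are about the same.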